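The groups at the reacting atoms can be read directly from the drawing: `C[C:2](C)=[C:1]=O.CC[C:7]#[C:9]C>>CC[C:7]1=[C:9](C)[C:1](=O)[C:2]1(C)C`.

As drawn, from left to right, this step is a [2+2] cycloaddition of a ketene with an alkyne to a cyclobutenone.

The left side holds two molecules. The ketene `C[C:2](C)=[C:1]=O` carries two methyl groups on its terminal carbon, C2, and the oxygen on its central carbon, C1. The alkyne `C[C:9]#[C:7]CC` has different groups at the two ends of its triple bond: an ethyl group on C7 and a methyl group on C9. The right side holds one molecule, `CC[C:7]1=[C:9](C)[C:1](=O)[C:2]1(C)C`, which contains a ring of four carbon atoms. Two new bonds join the two molecules. C2-C7 forms between the ketene carbon bearing the two methyl groups and the alkyne carbon bearing the ethyl group. C1-C9 forms between the ketene carbon bearing the oxygen and the alkyne carbon bearing the methyl group. Of the two ways in which this alkyne can be drawn onto the ketene, the product has the ethyl-bearing carbon bonded to C2. No connection between two atoms on the left is gone on the right. C2-C1 drops to a single bond. C9-C7, drawn triple in the alkyne, is drawn double in the ring. C2 has four single bonds in the product, all of them to carbon.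

The level is B3LYP-D3(BJ)/def2-SVP in the gas phase, for geometries and harmonic frequencies too; in this class two molecules become one; each reaction energy is the difference between the separate, relaxed molecules of the two sides: what the product side has, less what the reactant side has; 298.15 K, every species an ideal gas at 1 atm. The correction of this step is +18.6 kcal/mol: its reaction energy is -45.9 kcal/mol in electronic energy and -27.3 kcal/mol in free energy. +16.0 kcal/mol is the entropy term by itself: two freely moving molecules have become one, which trades translation and rotation for vibration; the rest of the correction, +2.6 kcal/mol, is zero-point energy and thermal enthalpy. Leaving the class aside and counting all 22,021 computed steps in which two molecules become one, none larger than 28 non-hydrogen atoms, the correction has a median of +18.1 kcal/mol, and four in five lie between +16.1 kcal/mol and +19.7 kcal/mol; a step of an unknown class can go by this: add 18.1 kcal/mol to its electronic reaction energy, give or take 2.0 kcal/mol. That count is mostly of cycloadditions, though, and a whole class of any kind can lie outside its margin, often at about 15 kcal/mol. Within the class, over 76 counted steps, the correction has its median at +15.9 kcal/mol; +15.0 kcal/mol to +17.3 kcal/mol holds four of five; the step told here stands over that range. For a further step of the class: add 15.9 kcal/mol to its electronic reaction energy to obtain the one in free energy; margin 1.4 kcal/mol (how far that range reaches from its median); such a margin covers the correction alone and says nothing of how accurate either reaction energy is. The coarser rule, worked on this step, gives -27.8 kcal/mol where the calculation has -27.3 kcal/mol: 0.5 kcal/mol apart, inside the coarser rule's margin of 2.0 kcal/mol. With the class's median instead, -45.9 kcal/mol plus 15.9 kcal/mol makes -30.0 kcal/mol, 2.7 kcal/mol away from the computed -27.3 kcal/mol, outside the class's margin of 1.4 kcal/mol; on this step the rule by the count of molecules is the closer of the two.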